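A forecaster looking at this step had the structures, the bonds that change, the level of theory and the medium, and it had no number from the calculation. The step as drawn is `CC(C)[C:2](=[O:10])[CH:5]=[C:9]=[O:3].CO[C:7]#[CH:1]>>CO[c:7]1[c:9](=[O:3])[cH:5][c:2](C(C)C)[o:10][cH:1]1`. As drawn, from left to right, this step is a [4+2] cycloaddition of an alpha-oxoketene with an alkyne to a 4H-pyran-4-one. Partner A is `CC(C)[C:2](=[O:10])[CH:5]=[C:9]=[O:3]`, which bears C2, O3, C5, C9 and O10, and partner B is `[CH:1]#[C:7]OC`, which bears C1 and C7. The drawing can be read atom by atom. The methoxy group sits on C7 of the alkyne, and C1 at the other end of the triple bond keeps its hydrogen. The isopropyl group sits on C2, O10 is doubly bonded to C2, and C5 links C2 to the ketene carbon C9, which carries O3. Two bonds form, O10-C1 and C9-C7. The product holds a six-membered ring. In that ring O10 is bonded to C2 and C1, and O3 stays on C9 as the ketone oxygen.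

From these structures the forecaster reasoned that C9, the central ketene carbon, should be strongly electrophilic. It expected the methoxy group to push lone-pair density into the triple bond. The forecaster judged O10 a comparatively weak nucleophile. The forecaster guessed a greater length for O10-C1 than for C9-C7 at the transition state. An alkyne should be a poorer partner than an alkene because its pi bonds would be stiffer. The forecaster expected the very reactive ketene and the electronic match to help. The forecaster guessed a single value for the free energy barrier above the complex of the two partners. The forecaster expected a central transition state in overall progress.

Energies need a common convention before they can be compared: unless something else is named, an energy here is a free energy (low modes after Grimme, 1 M) at ωB97M-V/def2-TZVP on geometries from B3LYP-D3(BJ)/def2-SVP in the gas phase, and a barrier is counted from the complex of the two partners. The frontier orbitals of the two partners come first. Partner B has the HOMO of partner B at -6.6 eV at B3LYP-D3(BJ)/def2-SVP and the LUMO of partner B at 1.3 eV at B3LYP-D3(BJ)/def2-SVP. Partner A has the HOMO of partner A at -6.9 eV at B3LYP-D3(BJ)/def2-SVP and the LUMO of partner A at -1.6 eV at B3LYP-D3(BJ)/def2-SVP. The gap from the HOMO of partner A to the LUMO of partner B at B3LYP-D3(BJ)/def2-SVP, 8.2 eV, is larger than the gap from the HOMO of partner B to the LUMO of partner A at B3LYP-D3(BJ)/def2-SVP, 5.0 eV.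

The next question is how high the climb to the saddle point is, and what it is made of. Distortion of each partner and the interaction between them divide up the electronic part. The 16.2 kcal/mol of electronic energy to distort partner A, the 12.0 kcal/mol of electronic energy to distort partner B and the electronic interaction energy of -10.2 kcal/mol between them add up to the barrier of 18.0 kcal/mol in electronic energy above the separated molecules at B3LYP-D3(BJ)/def2-SVP in the gas phase. In free energy the calculation arrives at a barrier of 32.3 kcal/mol in free energy (low modes after Grimme, 1 M) above the complex of the two partners at ωB97M-V/def2-TZVP//B3LYP-D3(BJ)/def2-SVP in the gas phase. The blind forecast of 20.0 kcal/mol for the barrier in free energy (low modes after Grimme, 1 M) above the complex of the two partners at ωB97M-V/def2-TZVP//B3LYP-D3(BJ)/def2-SVP in the gas phase was 12.3 kcal/mol too low. The path closes with a reaction energy in free energy (low modes after Grimme, 1 M) between the minima at the two ends of the path at ωB97M-V/def2-TZVP//B3LYP-D3(BJ)/def2-SVP in the gas phase that comes to -48.3 kcal/mol. Along the path the bonds change in one stage.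

The geometry of the saddle point comes next, one forming bond at a time. The optimised structure has an O10-C1 distance of 2.18 Å at the transition state; the forecast of 2.45 Å for O10-C1 was 0.27 Å too long. For the other new bond the calculation locates a C9-C7 distance of 2.13 Å; the forecast of 2.05 Å for C9-C7 was 0.08 Å too short, which counts as a hit. The finished ring has an O10-C1 distance of 1.36 Å at the product end of the path and a C9-C7 distance of 1.49 Å.

Distances alone leave open how much bonding has developed at the saddle point, and bond orders address that. The bond orders are of Wiberg's kind, in the IAO basis and the charges are IAO charges, at B3LYP-D3(BJ)/def2-SVP. The forming bonds stand at O10-C1 with a bond order of 0.21 at the transition state and C9-C7 with a bond order of 0.29. Inside the partners the saddle point has C1-C7 with a bond order of 2.34, C5-C9 with a bond order of 1.43 and C2-C5 with a bond order of 1.23. Charge moves between the partners as well: partner B has given up 0.11 e of charge at the transition state, and partner A has taken up 0.11 e of charge at the transition state. On the alkyne terminus the calculation places -0.33 e on C1 at the reactant end of the path, and then -0.16 e on C1 at the transition state.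

What remains is the position of the saddle point along the path. O10-C1 has covered 19% of the way to its product bond order, and C9-C7 has covered 29% of the way to its product bond order. On average the two forming bonds stand at 24% of their change in bond order, and the two bonds show a synchronicity of 0.79 at the transition state. The blind forecast that the transition state would be central does not hold: the saddle point is early.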